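In `CC[CH:9]=[N+:5]=[N-:4].C[C:2]#[C:7]c1cccnc1>>CC[C@H:9]1[N:5]=[N:4][C:2](C)=[C:7]1c1cccnc1`, the diazo carbon C9 bears an ethyl group and one hydrogen, the alkyne carbon C7 bears the pyridine ring, and the alkyne carbon C2 bears a methyl group. The terminal nitrogen N4 stands at the far end of the diazo group from C9, with N5 between them. As drawn, from left to right, this step is a 1,3-dipolar cycloaddition of a diazo compound to an alkyne. C9-C7 forms and N4-C2 forms in the same step, which closes a ring of five atoms. C9-N5 drops to a single bond in the ring, and C7-C2, drawn triple in the alkyne, stands double in the product.

The forecaster reasoned that C9 was the nucleophilic end of the dipole and that C7 would accept its attack. The forecaster argued that the pyridine ring would activate the alkyne and conjugate with the forming double bond. The methyl group on C2 and the ethyl group on C9 were expected to push the barrier up somewhat. The forecaster judged that exchanging one pi bond of the alkyne and the cumulated pi system of the diazo group for two sigma bonds would make the step strongly downhill, and that the ethyl and pyridine groups on adjacent ring carbons would trim that gain slightly.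

How high does the saddle point lie? What follows is electronic energy at ωB97M-V/def2-TZVP on geometries from B3LYP-D3(BJ)/def2-SVP in the gas phase, with each barrier counted from the separated molecules, wherever nothing else is named. The calculation finds a barrier of 15.0 kcal/mol in electronic energy above the separated molecules at ωB97M-V/def2-TZVP//B3LYP-D3(BJ)/def2-SVP in the gas phase. The blind forecast of 19.0 kcal/mol for the barrier in electronic energy above the separated molecules at ωB97M-V/def2-TZVP//B3LYP-D3(BJ)/def2-SVP in the gas phase turned out 4.0 kcal/mol too high.

Zero-point energy is the vibrational energy that a molecule keeps even at absolute zero. Counting that term, the saddle point stands at a barrier of 16.0 kcal/mol in electronic energy with zero-point energy above the separated molecules at ωB97M-V/def2-TZVP//B3LYP-D3(BJ)/def2-SVP in the gas phase. Enthalpy comes to a barrier of 15.5 kcal/mol in enthalpy above the separated molecules at ωB97M-V/def2-TZVP//B3LYP-D3(BJ)/def2-SVP in the gas phase. The harmonic treatment of free energy yields a barrier of 28.9 kcal/mol in free energy (harmonic, 1 atm) above the separated molecules at ωB97M-V/def2-TZVP//B3LYP-D3(BJ)/def2-SVP in the gas phase. With the low modes handled after Grimme, the figure is a barrier of 29.5 kcal/mol in free energy (low modes after Grimme, 1 atm) above the separated molecules at ωB97M-V/def2-TZVP//B3LYP-D3(BJ)/def2-SVP in the gas phase. A change of standard state brings a barrier of 27.0 kcal/mol in free energy (harmonic, 1 M) above the separated molecules at ωB97M-V/def2-TZVP//B3LYP-D3(BJ)/def2-SVP in the gas phase. The same change with the Grimme treatment brings a barrier of 27.6 kcal/mol in free energy (low modes after Grimme, 1 M) above the separated molecules at ωB97M-V/def2-TZVP//B3LYP-D3(BJ)/def2-SVP in the gas phase.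

The geometries can stay fixed while the method changes: level after level on the same structures (the saddle point and the minima on both sides, from B3LYP-D3(BJ)/def2-SVP), the barrier in electronic energy above the separated molecules in the gas phase reads 12.0 kcal/mol at B3LYP-D3(BJ)/def2-SVP, 19.1 kcal/mol at B3LYP/6-31G(d), 14.2 kcal/mol at B3LYP-D3(BJ)/def2-TZVP and 15.0 kcal/mol at ωB97M-V/def2-TZVP. Taken singly, from B3LYP-D3(BJ)/def2-SVP to B3LYP/6-31G(d)//B3LYP-D3(BJ)/def2-SVP the barrier, counted from the separated molecules, rises by 7.1 kcal/mol; both barriers are in electronic energy in the gas phase. In the second comparison, from B3LYP-D3(BJ)/def2-SVP to B3LYP-D3(BJ)/def2-TZVP//B3LYP-D3(BJ)/def2-SVP the barrier, counted from the separated molecules, rises by 2.2 kcal/mol; both barriers are in electronic energy in the gas phase.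

Continuum models of a surrounding medium come last. At B3LYP-D3(BJ)/def2-SVP, in electronic energy, a conductor-like polarizable continuum model of acetonitrile in place of the gas phase raises the barrier, counted from the separated molecules, by 1.3 kcal/mol. At B3LYP-D3(BJ)/def2-SVP, in electronic energy, the SMD (solvation model based on density) continuum model of acetonitrile in place of the gas phase raises the barrier, counted from the separated molecules, by 1.4 kcal/mol. At B3LYP-D3(BJ)/def2-SVP, in electronic energy, a conductor-like polarizable continuum model of toluene in place of the gas phase moves the barrier, counted from the separated molecules, by 0.7 kcal/mol: the two values count as about the same. At B3LYP-D3(BJ)/def2-SVP, in electronic energy, the SMD (solvation model based on density) continuum model of toluene in place of the gas phase raises the barrier, counted from the separated molecules, by 1.3 kcal/mol.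

The path closes with a -53.1 kcal/mol reaction energy in electronic energy between the minima at the two ends of the path at ωB97M-V/def2-TZVP//B3LYP-D3(BJ)/def2-SVP in the gas phase. The starting geometry's own method gives a -48.6 kcal/mol reaction energy in electronic energy between the minima at the two ends of the path at B3LYP-D3(BJ)/def2-SVP in the gas phase. The relaxed species show a -58.9 kcal/mol reaction energy in electronic energy between the separate, relaxed molecules of the two sides at ωB97M-V/def2-TZVP//B3LYP-D3(BJ)/def2-SVP in the gas phase. As for the energy of the whole step, the blind forecast of -48.0 kcal/mol for the reaction energy in electronic energy between the separate, relaxed molecules of the two sides at ωB97M-V/def2-TZVP//B3LYP-D3(BJ)/def2-SVP in the gas phase turned out 10.9 kcal/mol too high.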